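As drawn, the step reads `COc1ccc[c:5]([O:9]/[C:2](C)=[N:8]/C)c1>>COc1ccc[c:5]([N:8](C)[C:2](C)=[O:9])c1`. As drawn, from left to right, this step is a Chapman rearrangement.

On the reactant's side, C5 is a carbon of a benzene ring and bears O9. Each ring neighbour of C5 bears a hydrogen, and a methoxy group stands meta to C5, separated from it by one of those ring carbons. O9 has two single bonds, one to C5 and one to C2, and carries no hydrogen. C2 bears a methyl group besides O9 and is joined by a double bond to N8. N8 bears a methyl group of its own and no hydrogen. The four labelled atoms thus form an open chain running C5, O9, C2, N8, and the reactant is an aryl imidate with no formal charge on any atom.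

Four bonds of this chain change. C5-N8 forms and C5-O9 breaks, so the substituted benzene ring passes from oxygen to nitrogen. O9-C2 rises to a double bond, and C2-N8 drops to a single bond. The two sides of the reaction are isomers, and the step as drawn neither opens nor closes a ring. The methoxy group and the two methyl groups stay on the atoms that bore them in the reactant.

New in the product is a tertiary amide: C2 now bears a carbonyl oxygen, O9, and N8 now bears the ring at C5 as its third substituent.

Geometries from B3LYP-D3(BJ)/def2-SVP; on them electronic energies in the gas phase, barriers from the reactant at its lowest located minimum. At B3LYP-D3(BJ)/def2-SVP this step's barrier is 41.4 kcal/mol, at B3LYP-D3(BJ)/def2-TZVP 39.8 kcal/mol: a move by -1.6 kcal/mol. The 102 steps of its class computed alike show -0.5 kcal/mol in the median for that change, eight of ten between -1.8 kcal/mol and +0.1 kcal/mol: this step lies inside that span. The class's median move, -0.5 kcal/mol, is small: what counts on a next step of this class computed alike is the allowance: the barrier at B3LYP-D3(BJ)/def2-SVP with the median added came within 1.3 kcal/mol of the barrier at B3LYP-D3(BJ)/def2-TZVP in eight of ten or more of these steps. On this step itself 41.4 kcal/mol with the median added gives 40.9 kcal/mol, 1.1 kcal/mol from the 39.8 kcal/mol at B3LYP-D3(BJ)/def2-TZVP: within that allowance.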